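Two bonds are at stake in `COc1ccccc1C[S@@H+:7][Si-:8](C)C>>COc1ccccc1C[S:7][SiH:8](C)C`: Si8-H7 forms and S7-H7 breaks. The step drawn here, read from left to right, is a shift of a hydrogen from sulfur to silicon in the Lewis adduct of a silylene with a single thiol molecule, the second half of the insertion into the S-H bond, computed in the gas phase. The reactant is one molecule with a pair of opposite formal charges on neighbouring atoms: S7 carries the plus and Si8 the minus, and a bond joins the two. S7 holds three substituents: H7, Si8 and a methylene carbon. That methylene links S7 to a benzene ring, and the ring carbon beside the one bearing the methylene carries a methoxy group. Si8 holds S7 and two methyl groups and has no hydrogen of its own in the reactant. H7 is the one hydrogen on S7, and it starts on the positively charged atom and ends on the negatively charged one, its direct neighbour. In the product, Si8 bears the new hydrogen (the former H7) and has four bonds, S7 has two bonds, and both formal charges are gone. On geometries from B3LYP-D3(BJ)/def2-SVP throughout: electronic energies in the gas phase, with barriers from the reactant at its lowest located minimum. The barrier of this step: 11.0 kcal/mol at B3LYP-D3(BJ)/def2-SVP; 15.3 kcal/mol at ωB97M-V/def2-TZVP; the move, +4.3 kcal/mol. In its class 141 steps are computed alike, median move +3.7 kcal/mol; between +2.9 kcal/mol and +4.8 kcal/mol fall eight of ten moves: this step lies inside that span. Take the barrier at B3LYP-D3(BJ)/def2-SVP of a next step computed alike and add the median of its class; the barrier at ωB97M-V/def2-TZVP should lie within 1.1 kcal/mol of that: eight of ten or more of the counted steps lay inside. With nothing added this step's barriers at B3LYP-D3(BJ)/def2-SVP and at ωB97M-V/def2-TZVP lie 4.3 kcal/mol apart; counting the median in, the sum is 14.7 kcal/mol, the distance 0.6 kcal/mol: within the allowance. The 141 steps counted include this step.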